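Let us start at the reactant end, with everything still as drawn. On the left of the board we have a bromide ion, `[Br-:2]`, and next to it bromomethane, `[CH3:1][Br:9]`. The whole reaction is `[Br-:2].[CH3:1][Br:9]>>[Br:2][CH3:1].[Br-:9]`. The carbon C1 carries three hydrogens and one bromine, Br9. The free ion, Br2, holds the negative charge. On the product side we read the same two kinds of species again, `[Br:2][CH3:1]` and `[Br-:9]`, with the labels exchanged: now Br2 is bonded to C1 and Br9 is the ion that carries the charge.

So the bookkeeping is brief. Br2-C1 forms. C1-Br9 breaks. The three bonds from C1 to its hydrogens are drawn the same on both sides, and we leave them alone.

What do we want to know as we walk along the path? Where do the two bromines stand relative to C1 at a given point, how high is the energy there, where does the transition state lie, and how high is the barrier?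

We need our conventions on the board. For the bonds, bond orders are Wiberg bond orders in the IAO basis and charges are IAO charges. For the energies, energies are given in electronic energy at B3LYP-D3(BJ)/ma-def2-SVP (with p functions on hydrogen) in a conductor-like polarizable continuum model of acetonitrile, unless something else is named, and a barrier is counted from the complex of the two partners; the geometries were optimised in that medium too.

Now we step onto the stretch of the path where the bonds change, and we look at the two distances from C1, one to each bromine, and at what the bond orders say about them. In the calculation, at 4% of the stretch of the path in which the bonds change the electronic energy at B3LYP-D3(BJ)/ma-def2-SVP (with p functions on hydrogen) in a conductor-like polarizable continuum model of acetonitrile is 3.6 kcal/mol above the complex of the two partners, with Br2-C1 at 2.99 Å (bond order 0.06), C1-Br9 at 2.04 Å (0.92).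

Next question: where does the top of the path lie? The computed path tells us that the transition state comes at 50% of the stretch of the path in which the bonds change. As for its character, judged by how far the bond changes have come, the transition state is central. On the shape of the whole walk, the path has a single stage.

How do the two bonds share out their change along this stretch? For the new bond, Br2-C1 reaches half of its change at 53% of the stretch of the path in which the bonds change. For the old one, C1-Br9 reaches half of its change at 47% of that stretch.

Let us now move on to the product side of the top and look at the same two distances again, keeping an eye on which bromine now stands where and on what the energy has become. There, at 75% of the stretch of the path in which the bonds change the electronic energy at B3LYP-D3(BJ)/ma-def2-SVP (with p functions on hydrogen) in a conductor-like polarizable continuum model of acetonitrile is 9.7 kcal/mol above the complex of the two partners, with Br2-C1 at 2.25 Å (bond order 0.77), C1-Br9 at 2.78 Å (0.17).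

That leaves the height of the top itself, which is what we came for. The path's own level yields a 14.5 kcal/mol barrier in electronic energy above the complex of the two partners at B3LYP-D3(BJ)/ma-def2-SVP (with p functions on hydrogen) in a conductor-like polarizable continuum model of acetonitrile. On the same geometries, a second level of theory gives us an 18.9 kcal/mol barrier in electronic energy above the complex of the two partners at ωB97M-V/def2-TZVP//B3LYP-D3(BJ)/ma-def2-SVP (with p functions on hydrogen) in a conductor-like polarizable continuum model of acetonitrile.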